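Let us start from the drawing: `C=[CH:7][O:6]C.N/[CH:8]=[CH:4]\N>>C=[CH:7][C@@H:8](N)[C@@H:4](N)[O:6]C`. The steps classed with this one are steps that start from two molecules, taken from a public data set and computed anew; they share one pattern of bonds with it: a carbon-carbon bond forms, a carbon-oxygen bond forms, a carbon-oxygen bond breaks and a carbon-carbon double bond becomes a single bond. Of a structure only the changing bonds, and which of them have an atom in common, decide on membership; 10 non-hydrogen atoms is the largest member's size.

C7-C8 forms, O6-C4 forms, C7-O6 breaks and C4-C8 drops to a single bond: those are the bonds you have to make and break. Which atoms carry them? Look at the left-hand molecule, methyl vinyl ether. O6 bears the methyl group and is joined to C7, the inner carbon of the vinyl group. C7 carries one hydrogen, and its double bond leads to the methylene end of that group. Now the right-hand molecule, an ethene with an amino group on each carbon, drawn cis. C4 and C8 are the two carbons of its double bond, and each of them bears one amino group and one hydrogen. How many atoms does the exchange involve? You can count four, two from each molecule: C7 and O6 from the ether, C8 and C4 from the diamine. At the saddle point these reacting atoms form a ring of four atoms. And what is new in the product? It is an open chain: C8 now bears the vinyl group, an amino group and a hydrogen, and C4 bears the methoxy group, an amino group and a hydrogen. Both C8 and C4 are drawn as stereocentres.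

The two barriers are taken from the separated molecules; one level serves throughout, B3LYP-D3(BJ)/def2-SVP, for geometries and harmonic frequencies too; free energies are for ideal gases at 1 atm each, 298.15 K; in this class two molecules meet at the saddle point. The Gibbs free energy of activation is the electronic barrier plus the changes in zero-point energy and thermal enthalpy, plus the entropy term, which is minus the temperature times the change in entropy. The electronic barrier of this step, 42.8 kcal/mol, becomes 55.8 kcal/mol in free energy: the correction amounts to +13.0 kcal/mol. Two molecules become one unit at the saddle point, so free motion turns into vibration: the entropy term alone comes to +13.6 kcal/mol. Over 170 counted steps of the class: a median correction of +12.6 kcal/mol, +9.8 kcal/mol to +14.2 kcal/mol for four in five; this step's correction lies inside that range. With 12.6 kcal/mol added, the electronic barrier met the barrier in free energy within 2.8 kcal/mol in at least four of five counted steps; the same serves for a further step of the class. Tried on this step: 42.8 kcal/mol and 12.6 kcal/mol add up to 55.4 kcal/mol; the calculation gives 55.8 kcal/mol: 0.4 kcal/mol off, inside the margin.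

How often such an estimate holds was counted on some computed cases of the class; for further cases it may hold less often.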